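Every bond stays in place on both sides of this step, and you draw the start and the end alike: `c1(cc(Cl)c(-n2nc([c:9]3c2nc([n:4][c:10]3-[c:7]2[c:3](ccc[cH:1]2)[C:5]([F:2])(F)[F:8])C)[S:6]C)c(Cl)c1)Cl`. The origin of energies and structures is a neural network potential named OrbMol v2. Put your finger on C7-C10, the single bond that joins a benzene ring to a fused pair of aromatic rings. Now hold the fused pair still in your mind and let the benzene ring spin about that bond. The motion is a biaryl-type turn through the plane. What sits beside the bond? Around C7-C10, C9 belongs to a fused ring, N4 is bare, C3 bears a trifluoromethyl group and C1 bears a hydrogen. Walk round the rest of the drawing as well. The carbon next to C9 in the outer fused ring carries S6, and S6 carries a methyl group. In the inner fused ring, the carbon between the ring nitrogens holds another methyl group, and a nitrogen of the outer ring holds a phenyl ring with chlorine atoms on it.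

The drawing leaves some questions open. Which way round does the benzene ring pass? How far does it travel? What does the trifluoromethyl group do meanwhile? Take the first one. At the top of the barrier C3 faces N4 and C1 faces C9. The passage with C3 facing C9 was not computed. Now take the second. In the starting form the twist of one ring against the other is about 65°, at the top of the barrier 1°, in the final form about 65°. At the top of the barrier the dihedral angle C3-C7-C10-C9 comes to 179°. What about the bond you are turning around? C7-C10 is 1.49 Å in the starting form, 1.50 Å at the top of the barrier and 1.49 Å in the final form. And the angle that opens at C7? The angle C3-C7-C10 reads 125° at the top of the barrier, against 123° in the starting form and 123° in the final form. Where do the passing atoms meet? Where C3 passes N4, the nearest approach is F2···N4 at 2.64 Å. Where C1 passes C9, the nearest approach is H1···S6 at 2.17 Å. And the third question? The torsion angle C7-C3-C5-F8 measures 64° at the top of the barrier; the group joined through C3-C5 turns as well.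

Before you read the energies, note where they come from. The potential imitates ωB97M-V/def2-TZVPD. Ask now what the whole turn costs you. Gas-phase electronic energy is meant, counted from the starting minimum, unless said otherwise. The path crosses a saddle point 12.5 kcal/mol above the start in electronic energy, and the same passage costs 13.6 kcal/mol as the free energy of activation at 298 K (low modes treated after Grimme). One starting conformer underlies the barrier. And how do the two ends of the step compare? The end minus the start is 0.1 kcal/mol in electronic energy, too little to call one the lower. In free energy at 298 K the end lies at 0.1 kcal/mol against the start.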